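Given `O[C@H]1C[C@@H:7]([OH:6])C1>>[H][H].OC1C[C:7](=[O:6])C1`, with H6-H7 to be made and C7-H7 and O6-H6 to be broken, what does the barrier of this step come to in two kinds of calculation, and what is to be allowed for on a next step of its kind?

A hydrogen-hydrogen bond forms, a carbon-hydrogen bond breaks, a hydrogen-oxygen bond breaks and a carbon-oxygen single bond becomes a double bond: this step and the other members of its class, steps that start from one molecule, taken from two public data sets and computed anew, share this pattern of bonds. The class takes in which changing bonds share an atom and leaves out all else in a structure; in size the members go up to 9 non-hydrogen atoms.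

The reactant `O[C@H]1C[C@@H:7]([OH:6])C1` is a ring of four carbons in which two methylene carbons alternate with two carbons that each carry one hydroxy group and one hydrogen. Both hydroxy-bearing carbons are drawn with a defined configuration. C7 is one of them: it bears H7 and O6, its two ring neighbours are the methylene carbons, and the second hydroxy-bearing carbon stands across the ring from it. O6 bears H6, so the two hydrogens that must meet sit on C7 and O6, two atoms bonded to each other. All species are neutral as drawn. At the saddle point the reacting atoms H7, C7, O6 and H6 form a ring of four atoms. One molecule gives two: H7 and H6 leave as dihydrogen, `[H][H]`, and the other product is the hydroxy ketone `[O:6]=[C:7]1CC(O)C1`. In it O6-C7 rises to a double bond, O6 bears no hydrogen, and C7 bears O6 and its two ring neighbours alone.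

Counted from the minimum at the reactant end of the path: electronic energies, gas phase, geometries from B3LYP-D3(BJ)/def2-SVP throughout. Between M06-2X/def2-TZVP and ωB97M-V/def2-TZVP this step's barrier moves by -1.9 kcal/mol: from 90.3 kcal/mol to 88.4 kcal/mol. Among the 106 steps of its class computed alike the median move is -1.8 kcal/mol; between -2.7 kcal/mol and -1.4 kcal/mol lie eight of ten: this step lies inside that span. The barrier at ωB97M-V/def2-TZVP of a next step computed alike is estimated by its barrier at M06-2X/def2-TZVP with the class's median added, give or take 0.9 kcal/mol: it held in eight of ten or more of these steps. With nothing added this step's barriers at M06-2X/def2-TZVP and at ωB97M-V/def2-TZVP lie 1.9 kcal/mol apart; once the median is added the distance is 0.1 kcal/mol (the sum: 88.5 kcal/mol): within the allowance. The 106 steps counted include this step.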